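Two new bonds have to be made in `C/[N+:2]([O-:3])=[CH:4]/C#N.C[C:7]#[C:9]Br>>C[N:2]1[O:3][C:7](C)=[C:9](Br)[C@H:4]1C#N`: C4-C9 forms and O3-C7 forms. Of the drawn bonds, none breaks outright. As drawn, from left to right, this step is a 1,3-dipolar cycloaddition of a nitrone to an alkyne. The nitrone has a methyl group on N2, which carries a formal positive charge, and O3 carries a formal negative charge. C4, joined to N2 by a double bond, bears a cyano group and one hydrogen. In the alkyne, C7 bears a methyl group, C9 bears a bromine atom, and C9-C7 is a triple bond. In the product C4-N2 drops to a single bond, and C9-C7 is drawn as a double bond. The atoms N2, O3, C7, C9 and C4 make up a drawn ring of five atoms. The product is drawn with no formal charges. C4 is drawn as a stereocentre of one configuration, with its hydrogen, its cyano group, N2 and C9 as the four substituents. Every structure stays as optimised in the gas phase; a solvent model changes the energy alone; as its zero a barrier has the separated molecules; one level serves throughout, B3LYP-D3(BJ)/def2-SVP, and the energies are electronic. From the gas phase to a conductor-like polarizable continuum model of toluene this step's barrier goes from 10.1 kcal/mol to 12.0 kcal/mol; the shift with the change of medium is +1.9 kcal/mol. Taking the 474 counted steps of the class together, a median shift of +2.1 kcal/mol is found, and a span of +1.3 kcal/mol to +2.7 kcal/mol for eight of ten; this step belongs to those counted and lies within that span. As for a further step of this class, its barrier in the gas phase plus 2.1 kcal/mol stands for the one in the conductor-like model of toluene, plus or minus 0.8 kcal/mol, the farthest that the span runs from its median; that margin is on the change of medium alone. Taking this step as the case, 10.1 kcal/mol plus 2.1 kcal/mol is 12.2 kcal/mol, while the conductor-like model of toluene gives 12.0 kcal/mol, so that 0.2 kcal/mol lies between the two, inside the margin; with nothing added the gap would be 1.9 kcal/mol.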